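Read as drawn, the step has a nitro group on the middle carbon of a three-carbon chain, with a methyl group and a trifluoromethyl group on the two outer carbons, and an acetyl group on one oxygen: `C[C:6](=O)[O:3]/[C:7](C)=[C:2](/[N+](=O)[O-])[C:9](C(F)(F)F)=[O:4]>>C[C:6](=O)[O:4]/[C:9](C(F)(F)F)=[C:2](/[N+](=O)[O-])[C:7](C)=[O:3]`. The step drawn here, read from left to right, is a 1,5-shift of an acyl group between the two oxygens of an enol ester of a 1,3-dicarbonyl compound.

In the reactant, C2 bears the nitro group and is joined to C7 by a double bond and to C9 by a single bond. C7 bears the methyl group and O3, and O3 carries the acetyl group through its carbonyl carbon, C6. C9 bears the trifluoromethyl group and is a ketone carbon, double-bonded to O4. As drawn, O3 and C9 stand on the same side of the double bond between C2 and C7, and the nitro group stands opposite O3. O3 and O4 are the two oxygens of the shift, and the atoms between them are C7, C2 and C9.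

Two bonds at C6 change: the O4-C6 bond forms and the O3-C6 bond breaks. C6 keeps its methyl group and its own carbonyl oxygen. Four bonds of the chain change order as drawn: C7-O3 rises to a double bond, O4-C9 drops to a single bond, C9-C2 rises to a double bond, and C2-C7 drops to a single bond. The nitro group, the methyl group on C7 and the trifluoromethyl group on C9 remain on their carbons.

What is new in the product, `C[C:6](=O)[O:4]/[C:9](=[C:2](\[C:7](C)=[O:3])[N+](=O)[O-])C(F)(F)F`, is an enol ester at the trifluoromethyl end: C9 bears the acetylated O4 and a double bond to C2, and C7 is now a ketone carbon.

Both barriers count from the reactant at its lowest located minimum, at B3LYP-D3(BJ)/def2-SVP, with geometries and harmonic frequencies of that level, as an ideal gas at 298.15 K and 1 atm; in this class one molecule passes through the saddle point. Added here are the changes in zero-point energy and thermal enthalpy and the entropy term, which is minus the temperature times the change in entropy. 12.0 kcal/mol in electronic energy, 13.2 kcal/mol in free energy: a correction of +1.2 kcal/mol. By itself the entropy term is +2.2 kcal/mol: on one molecule's way to the saddle point, translation and nearly all rotation stay as they were. Four in five of 213 counted reactions of the class show a correction from -0.2 kcal/mol to +1.6 kcal/mol, median +0.7 kcal/mol; here it lies inside that range. What to try on a further reaction of the class: add 0.7 kcal/mol, allow a margin of 0.9 kcal/mol; at least four cases in five stayed inside that. Here: 12.7 kcal/mol by the sum, 13.2 kcal/mol by the calculation: 0.5 kcal/mol apart, inside the margin.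

How often such an estimate holds was counted on some computed cases of the class; for further cases it may hold less often.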